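`Fc1cccc([C@@H:8]2[CH:3]=[CH:6][O:5]2)c1`

Student: These two rings differ only in the group on C8, 3-fluorophenyl in one and trimethylsilyl in the other, so what does that one change do to the ring opening?

Tutor: Let's begin with the drawings, and with where that group sits. The 3-fluorophenyl member reacts as `Fc1cccc([C@@H:8]2[CH:3]=[CH:6][O:5]2)c1>>Fc1cccc(/[CH:8]=[CH:3]\[CH:6]=[O:5])c1`, and the trimethylsilyl member reacts as `C[Si](C)(C)[C@H:8]1[CH:3]=[CH:6][O:5]1>>C[Si](C)(C)/[CH:8]=[CH:3]\[CH:6]=[O:5]`. Each reactant is a four-membered ring with one oxygen in it. Now go round the ring and read off what has to happen. O5-C8 breaks. C3-C8 rises to a double bond, O5-C6 rises to a double bond, and C6-C3 drops to a single bond. The varied group stands directly on C8, an atom that gives up a bond to O5 and then ends up in a double bond to C3. The change therefore sits on a reacting atom, and it stays there in the open chain.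

That leaves three open questions. How high is the barrier for each member? How far has the breaking bond come at each transition state? Where does each step end?

Take the barrier to begin with, and for that we need a convention: energies are given in electronic energy at ωB97M-V/def2-TZVP//B3LYP-D3(BJ)/def2-SVP in the gas phase, unless something else is named, and a barrier is counted from the reactant at its lowest located minimum. Going from the trimethylsilyl member to the 3-fluorophenyl member raises the barrier in electronic energy above the reactant at its lowest located minimum at ωB97M-V/def2-TZVP//B3LYP-D3(BJ)/def2-SVP in the gas phase by 2.9 kcal/mol, from 26.6 kcal/mol to 29.5 kcal/mol.

Next, look inside each transition state. The bond to ask about is the one attached to the changed carbon, O5-C8. How much of its change has it made at each saddle point? To put a figure on that we use bond orders, and the bond orders are of Wiberg's kind, in the IAO basis, at B3LYP-D3(BJ)/def2-SVP. The share of its change in bond order that O5-C8 has made at the transition state of the 3-fluorophenyl member, 56%, is larger than that at the transition state of the trimethylsilyl member, 46%. And where does each transition state stand on the path between ring and open chain? The transition state is central in both members.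

Now compare the two ends of the path, ring against open chain, for each member. The reaction energy in electronic energy between the separate, relaxed molecules of the two sides at ωB97M-V/def2-TZVP//B3LYP-D3(BJ)/def2-SVP in the gas phase for the trimethylsilyl member, -25.4 kcal/mol, is lower than that for the 3-fluorophenyl member, -22.2 kcal/mol.

Finally, return to the barrier, take it at the level that produced the geometries, and set the result beside the difference you saw earlier. The barrier in electronic energy above the reactant at its lowest located minimum at B3LYP-D3(BJ)/def2-SVP in the gas phase for the trimethylsilyl member, 23.8 kcal/mol, and that for the 3-fluorophenyl member, 24.3 kcal/mol, are about the same.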